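`COC(OC)[C:7]#[N+:4][S-:9].FC(F)(F)[C:6]#[CH:1]`

Take a look at what sits on the reacting atoms, and start with the three-atom unit. C7 carries a dimethoxymethyl group, a single carbon with two methoxy groups and one hydrogen on it. C7 is triple-bonded to N4, N4 bears a formal plus charge, and N4 is joined to S9, which bears a formal minus charge and carries no other group. What about the other molecule? It is an alkyne with two different ends: C6 carries a trifluoromethyl group, and C1 carries one hydrogen. Here is the reaction as drawn: `COC(OC)[C:7]#[N+:4][S-:9].FC(F)(F)[C:6]#[CH:1]>>COC(OC)[c:7]1[n:4][s:9][c:6](C(F)(F)F)[cH:1]1`

What has to happen to get from left to right? The two ends of the three-atom unit are C7 and S9, and the alkyne offers C1 and C6. Which end meets which? Read the product: C7 is bonded to C1, and S9 is bonded to C6. So two bonds form, C7-C1 and S9-C6, and the sulfur ends up beside the carbon with the trifluoromethyl group. And the two triple bonds? C7-N4 and C1-C6 are each drawn triple on the left and as ring bonds on the right. Does anything leave? Every atom on the left reappears on the right, and nothing is split off. Now walk round the ring of the product: C7, N4, S9, C6, C1 and back to C7. The product as drawn holds a five-membered ring of one sulfur, one nitrogen and three carbons. The two methoxy groups and the three fluorines lie outside that ring, and the drawn product carries no formal charge.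

Energies are electronic, at B3LYP-D3(BJ)/def2-SVP; the barrier is counted from the complex of the two partners; each number in a solvent rests on single points at the gas-phase geometries and is set against the gas phase; 0.5 kcal/mol or less counts as about the same. The calculation finds for this step a barrier of 7.4 kcal/mol in the gas phase. C6 keeps its trifluoromethyl group and C7 its dimethoxymethyl group throughout the step. With the conductor-like model, acetonitrile raises the barrier by 1.1 kcal/mol; toluene raises it by 0.5 kcal/mol: the second counts as about the same as in the gas phase. With SMD, acetonitrile raises the barrier by 1.4 kcal/mol; toluene raises it by 0.9 kcal/mol. The conductor-like model and SMD lie within 0.5 kcal/mol of each other in the barrier, for each solvent. Charges are IAO charges. The labelled atoms are C7, N4 and S9 of the three-atom unit and C6 and C1 of the alkyne, and at them C7-C1 and S9-C6 form while C7-N4 and C1-C6 change from triple bonds to ring bonds. At the transition state the labelled atoms bear 0.12 e more charge, signs aside, than at the reactant end of the path. Of every 100 steps computed alike whose labelled atoms bear over 0.10 e more charge, signs aside, at the transition state, acetonitrile in the conductor-like model lowers the barrier in 64, leaves it about the same in 21 and raises it in 15: this step is one of the 15 with the higher barrier; in SMD acetonitrile raises this step's barrier.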